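4-pyridyl member: `O=[C:3]1[CH2:9][C@H:6](c2ccncc2)[O:2]1>>O=[C:3]=[O:2].c1cc([CH:6]=[CH2:9])ccn1`. 3-chlorophenyl member: `O=[C:3]1[CH2:9][C@@H:6](c2cccc(Cl)c2)[O:2]1>>O=[C:3]=[O:2].Clc1cccc([CH:6]=[CH2:9])c1`. Each of the two reactions drawn here, read from left to right, is a loss of carbon dioxide from a beta-lactone ([2+2] cycloreversion to an alkene).

Both reactions start from the same four-membered ring, whose atoms run O2, C3, C9, C6 and back to O2. C3 is the carbonyl carbon and carries the exocyclic oxygen, C9 is a methylene group, and C6 bears one hydrogen and one substituent. O2 links C3 to C6, and the ring is a cyclic ester. Two ring bonds break, C9-C3 and C6-O2, and no new bond forms between atoms that were unconnected. Of the two ring bonds that remain, C9-C6 rises to a double bond, and O2-C3 rises to a double bond. The one group that is changed stands directly on C6, a ring atom whose bond to O2 is lost. In the 4-pyridyl member it is a pyridine ring joined through the carbon opposite its nitrogen. In the 3-chlorophenyl member it is a benzene ring with chlorine two ring positions away from the carbon joined to C6. Nitrogen and chlorine both stand away from the reacting atoms, inside that group. C3 leaves with O2 and the exocyclic oxygen as carbon dioxide in both reactions. C6 and C9 remain as an alkene that keeps the group on C6: a vinylpyridine from the 4-pyridyl member, a chlorostyrene from the 3-chlorophenyl member.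

No structure is optimised anew for either level: the geometries are those of B3LYP-D3(BJ)/def2-SVP; which barrier is the lower is said only for gaps over 1.0 kcal/mol; electronic energy and the gas phase apply to every barrier here; the two barriers have the same kind of zero: the reactant at its lowest located minimum. At B3LYP-D3(BJ)/def2-SVP the calculation gives 35.2 kcal/mol for the 4-pyridyl member and 33.1 kcal/mol for the 3-chlorophenyl member: the 3-chlorophenyl member has the lower barrier, by 2.1 kcal/mol. At ωB97M-V/def2-TZVP the barrier is 42.0 kcal/mol for the 4-pyridyl member and 40.0 kcal/mol for the 3-chlorophenyl member; the 3-chlorophenyl member's is the lower by 2.0 kcal/mol. From B3LYP-D3(BJ)/def2-SVP to ωB97M-V/def2-TZVP the 4-pyridyl member's barrier moves by +6.8 kcal/mol and the 3-chlorophenyl member's by +6.9 kcal/mol; the gap, the 3-chlorophenyl member's barrier less the 4-pyridyl member's, goes from -2.1 kcal/mol to -2.0 kcal/mol: a move of 0.1 kcal/mol. Among 196 counted pairs that 106 reactions of the class form, a single barrier moves by a median of 6.1 kcal/mol, the gap of a pair by a median of 0.8 kcal/mol, signs left aside; eight of ten gaps stay within 2.0 kcal/mol; among the 151 pairs with a called gap at B3LYP-D3(BJ)/def2-SVP the order is the same at ωB97M-V/def2-TZVP for 119, the other way round for 4 and too close to call for 28; this pair is among those counted. With a further pair of the class in view, the estimate of the gap at ωB97M-V/def2-TZVP is the gap at B3LYP-D3(BJ)/def2-SVP, to within 2.0 kcal/mol in eight cases of ten; the barriers themselves move at least twice as far: 6.1 kcal/mol in the median against 0.8 kcal/mol; none of these numbers says how accurate either level is. For this pair the gap's move is 0.1 kcal/mol: within the 2.0 kcal/mol that covers eight cases of ten; the pair's order holds: the 3-chlorophenyl member has the lower barrier at B3LYP-D3(BJ)/def2-SVP and at ωB97M-V/def2-TZVP.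

How often such an estimate holds was counted on some computed cases of the class; for further cases it may hold less often.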